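`O=[N+]([O-])c1cccc(S[C:9]([O:2][CH2:1][CH:7]=[CH2:5])=[S:8])c1`

Six atoms make up the ring in which the bonds change here: S8, C9, O2, C1, C7 and C5. As a synthetic chemist I want the drawing in front of me before anything else: `O=[N+]([O-])c1cccc(S[C:9]([O:2][CH2:1][CH:7]=[CH2:5])=[S:8])c1>>O=[N+]([O-])c1cccc(S[C:9](=[O:2])[S:8][CH2:5][CH:7]=[CH2:1])c1`.

Walk round the left-hand side. C9 carries S8 through a double bond, O2 through a single bond, and a second sulfur that ties it to a benzene ring with a nitro group. O2 carries the three-carbon chain, with C1 as its methylene end, C7 in the middle and C5 at the tip of the double bond C7-C5. On the right-hand side the chain is attached through C5 to S8, and O2 stands on C9 as a carbonyl oxygen. The chain has swapped ends: its double bond now lies between C1 and C7.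

As drawn, from left to right, this step is a concerted [3,3] rearrangement of an O-allylic thiono compound to the S-allylic thiolo compound.

Reading the two sides against each other gives the list of changes. S8-C5 forms and O2-C1 breaks. C9-O2 rises to a double bond, and S8-C9 drops to a single bond. C1-C7 rises to a double bond, and C7-C5 drops to a single bond. All of that is plain from the drawing. What the drawing leaves open is how high the step stands, where its top lies, and in what order the forming and the breaking bond move.

For those answers I turn to the calculation. What follows is electronic energy at B3LYP-D3(BJ)/def2-SVP in the gas phase wherever nothing else is named, with each barrier counted from the minimum at the reactant end of the path. In the same way, by bond order is meant the Wiberg bond order in the IAO basis.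

Take S8-C5 and O2-C1: at 2% of the stretch of the path in which the bonds change the electronic energy at B3LYP-D3(BJ)/def2-SVP in the gas phase is 14.3 kcal/mol above the minimum at the reactant end of the path, with S8-C5 at 2.88 Å (bond order 0.05), O2-C1 at 1.52 Å (0.81).

How high does the climb go? The calculation finds a barrier of 22.7 kcal/mol in electronic energy above the minimum at the reactant end of the path at B3LYP-D3(BJ)/def2-SVP in the gas phase. Beside it stands a barrier of 27.8 kcal/mol in electronic energy above the minimum at the reactant end of the path at ωB97M-V/def2-TZVP//B3LYP-D3(BJ)/def2-SVP in the gas phase.

Where does the transition state lie? The transition state lies at 32% of the stretch of the path in which the bonds change. The two forming and breaking bonds have made 39% of their change in bond order at the transition state, on average: by that measure (under 40% early, over 60% late) it is early; where it lies on the way, in per cent of the stretch, is another measure. In the calculation, the ring of six atoms at the transition state has the boat shape, with its atoms lying roughly as in the boat form of cyclohexane and not as in its chair form.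

And do O2-C1 and S8-C5 change as a pair, or one and then the other? Along the path O2-C1 changes before S8-C5. O2-C1 is half changed at 31% of the stretch of the path in which the bonds change, and S8-C5 is half changed at 51% of that stretch. At the transition state, O2-C1 is further along than S8-C5. The path has a single stage.

Now S8-C5 and O2-C1 once more: at 98% of the stretch of the path in which the bonds change the electronic energy at B3LYP-D3(BJ)/def2-SVP in the gas phase is 1.0 kcal/mol above the minimum at the reactant end of the path, with S8-C5 at 1.99 Å (bond order 0.88), O2-C1 at 2.55 Å (0.02). The point at 98% of that stretch is not the path's end: its energy stands 14.3 kcal/mol above the minimum at the product end of the path. The step has a reaction energy in electronic energy between the minima at the two ends of the path at B3LYP-D3(BJ)/def2-SVP in the gas phase that comes to -13.3 kcal/mol.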